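`CCOC(=O)[C:7](=[CH2:5])[CH2:9][S@:2](C)=[O:4]`

Trust nothing but the drawing. One new bond, C5-O4, has to form, and one bond, C9-S2, has to break. The reaction as drawn is `CCOC(=O)[C:7](=[CH2:5])[CH2:9][S@:2](C)=[O:4]>>CCOC(=O)[C:7]([CH2:5][O:4][S:2]C)=[CH2:9]`. Read it atom by atom. In the reactant, C7 carries the ester group, a double bond to C5 and a single bond to C9. C9 is joined to S2, and S2 carries O4 and a methyl group. S2 is drawn as a stereocentre in the reactant, and in the product it carries just two neighbours, O4 and the methyl group. In the product, O4 links C5 to S2, and C7 carries the ester group, a single bond to C5 and a double bond to C9. The drawing touches other bonds as well: C7-C9 rises to a double bond, C5-C7 drops to a single bond, and S2-O4 drops to a single bond. C5, C7, C9, S2 and O4 form a chain of five atoms, so joining its two ends closes a ring of five.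

As drawn, from left to right, this step is a [2,3]-sigmatropic rearrangement of an allylic sulfoxide or selenoxide (the Mislow-Evans type).

A name proves nothing about this molecule, so each atom has to be followed along the path. For what comes, unless something else is named, an energy here is an electronic energy at B3LYP-D3(BJ)/def2-SVP in the gas phase, and a barrier is counted from the minimum at the reactant end of the path. Charges are IAO charges and bond orders are Wiberg bond orders in the IAO basis.

How far apart do C5 and O4 stand at the start of the stretch, and what of C9-S2? At 1% of the stretch of the path in which the bonds change the electronic energy at B3LYP-D3(BJ)/def2-SVP in the gas phase is 3.9 kcal/mol above the minimum at the reactant end of the path, with C5-O4 at 2.57 Å (bond order 0.08), C9-S2 at 1.95 Å (0.76).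

Next comes the saddle point itself. Where does the transition state lie? The transition state comes at 46% of the stretch of the path in which the bonds change. How high does it stand? The climb to it comes out as a 12.5 kcal/mol barrier in electronic energy above the minimum at the reactant end of the path at B3LYP-D3(BJ)/def2-SVP in the gas phase. Beside it stands a 23.7 kcal/mol barrier in electronic energy above the minimum at the reactant end of the path at ωB97M-V/def2-TZVP//B3LYP-D3(BJ)/def2-SVP in the gas phase. Is that saddle point central? Judged by how far the bond changes have come at the transition state, 45% on average (under 40% early, over 60% late), the transition state is central; the per cent of the stretch says where it lies on the way, which is another measure. The path has a single stage.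

S2 and O4 stay joined on both sides of the drawing. What has become of C5-O4 and C9-S2 on the other side of the transition state? At 99% of the stretch of the path in which the bonds change the electronic energy at B3LYP-D3(BJ)/def2-SVP in the gas phase is 1.6 kcal/mol below the minimum at the reactant end of the path, with C5-O4 at 1.46 Å (bond order 0.90), C9-S2 at 2.94 Å (0.05). At 99% of that stretch the path is not yet at its end: the energy there lies 5.4 kcal/mol above the minimum at the product end of the path. The calculation gives a reaction energy of -7.0 kcal/mol in electronic energy between the minima at the two ends of the path at B3LYP-D3(BJ)/def2-SVP in the gas phase. Oxidised sulfur needs a larger basis than def2-SVP. This step's reaction energy is better taken from ωB97M-V/def2-TZVP, which on the same geometries gives +3.2 kcal/mol. In electronic energy the step is therefore uphill, not downhill.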